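How far along its path does the saddle point of this step lie, and where does that stand among steps of its kind?

Let us take it slowly and start with the drawing: `C[n:6]1[n:7][n:5][c:2](-c2ccc(-c3ccoc3)o2)[n:1]1>>C[N-:6][N+:1]#[C:2]c1ccc(-c2ccoc2)o1.[N:7]#[N:5]`. Read the left side atom by atom. The ring of `C[n:6]1[n:7][n:5][c:2](-c2ccc(-c3ccoc3)o2)[n:1]1` has five atoms, four nitrogens and one carbon, and they run N6, N7, N5, C2, N1 and back to N6. Two of these ring atoms carry a group. A methyl group sits on N6. A furan ring sits on C2, bonded through a carbon that stands next to the furan oxygen. The other carbon next to that oxygen bears a second furan ring, joined through a carbon one position removed from its own oxygen. N7, N5 and N1 carry no group. Between the two substituted atoms lies N1 on one side of the ring, and N7 and N5 on the other.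

As drawn, from left to right, this step is a loss of dinitrogen from a 2,5-disubstituted tetrazole to a nitrile imine.

Now follow the atoms across the arrow. Two bonds break, C2-N5 and N6-N7. With both of them gone, N7 and N5 leave the ring as `[N:7]#[N:5]`, still bonded to each other and now drawn with a triple bond between them. The other three ring atoms stay linked as an open chain, C2 to N1 and N1 to N6, and that chain is `C[N-:6][N+:1]#[C:2]c1ccc(-c2ccoc2)o1`. In it, C2-N1 is drawn as a triple bond, N1 bears a formal positive charge and N6 a formal negative charge. Count the neighbours as a check. On the left, C2 is bonded to N1, N5 and the furan carbon; on the right, to N1 and the furan carbon. On the left, N6 is bonded to the methyl carbon, N1 and N7; on the right, to the methyl carbon and N1. N6 keeps its methyl group, C2 keeps its furan ring, and the second furan ring comes along unchanged. The drawing shows no new connection between atoms that were apart in the ring, only two lost ones. One molecule goes in and two come out. What, then, has become of C2-N5 and N6-N7 at the saddle point, and where does this step stand among its like?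

A bond's progress is the share made of its change in Wiberg bond order from end to end of the path; the energies, electronic, in the gas phase, at B3LYP-D3(BJ)/def2-SVP, count from the minimum at the reactant end of the path. The barrier comes to 43.4 kcal/mol, the reaction energy to +21.4 kcal/mol. The saddle point has C2-N5 at 1.81 Å (bond order 0.53) and N6-N7 at 2.09 Å (bond order 0.37). The 328 steps of its class, computed alike, have a median of 68% for how far the two breaking bonds have come at the saddle point, and eight of ten lie between 67% and 71%; here it is 66% on the mean: this step lies at the lower edge of that span, within a point of its end. Cut in two at their median reaction energy, +20.2 kcal/mol, these steps stand so: the less uphill half has its saddle points at a median of 68%, the other half at 68%: within a point of each other: in this class the two halves do not part; this step is of the more uphill half. Its class beside two others computed alike, in the order of their median reaction energies; each gives that median and the median of how far the bonds have come at the saddle points: 131 steps of the kind a 1,3-dipolar cycloaddition of an azomethine ylide to an alkyne: -67.7 kcal/mol, 20%; 379 steps of the kind a [2+2] cycloaddition of a ketene with a carbonyl compound to a beta-lactone: -30.4 kcal/mol, 34%; this step's own class, 328 steps: +20.2 kcal/mol, 68%. Eight of ten or more of the steps of this step's class keep within 3 points of its median; allow for as much on a next step of the class.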